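Which bonds have to be made and broken in this step, `C[C:3]1=[CH:11][C@H:4]2[C:5](c3ccccc3)=[CH:8][C@@H:1]1[C:9](=O)[O:6]2>>O=[C:9]=[O:6].C[c:3]1[cH:1][cH:8][c:5](-c2ccccc2)[cH:4][cH:11]1`?

The step drawn here, read from left to right, is a retro-Diels-Alder loss of carbon dioxide from the bicyclic adduct of a 2-pyrone and an alkyne.

Take the bonds in turn. Two bonds break, C1-C9 and C4-O6, and the drawing shows none forming between atoms that were apart. Both broken bonds belong to the ester bridge of the reactant. C1 and C4 are its two bridgehead carbons, each carrying one hydrogen, and three bridges of two atoms join them: C3 and C11, C5 and C8, C9 and O6. Any two of these bridges close a six-membered ring with C1 and C4, which gives three such rings as drawn. C3 carries the methyl group and is double-bonded to C11. C5 carries the phenyl group and is double-bonded to C8. C9 is a carbonyl carbon, and O6 is the ring oxygen that links it to C4. The leaving fragment is C9 with O6 and the carbonyl oxygen, and in this carbon dioxide O6-C9 rises to a double bond. The six carbons that remain, C1, C3, C11, C4, C5 and C8, make up one benzene ring. In that ring C1-C8, C1-C3, C5-C4 and C4-C11 gain double-bond character, and C8-C5 and C3-C11, the double bonds of the reactant, become ring bonds of the benzene ring. C3 and C5 lie opposite each other across it.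

One level serves throughout, B3LYP-D3(BJ)/def2-SVP, and the energies are electronic; as its zero a barrier has the reactant at its lowest located minimum; nothing was optimised in a solvent model: the gas-phase geometries are kept, and the energy in such a model is computed on them as they are. This step's barrier is 14.9 kcal/mol in the gas phase and 13.8 kcal/mol in a conductor-like polarizable continuum model of acetonitrile; the shift with the change of medium is -1.1 kcal/mol. Looking at all 367 counted steps of this class, this change of medium moves the barrier by -1.0 kcal/mol in the median; -1.8 kcal/mol to -0.2 kcal/mol covers eight of ten steps; this step belongs to those counted and lies within that span. Turning to a further step of this class, the barrier in the gas phase less 1.0 kcal/mol serves as the estimate of the one in the conductor-like model of acetonitrile; the margin on that is 0.8 kcal/mol, the span's greatest distance from the median; what the margin covers is the shift's spread among the counted steps, not a model's error; at 0.8 kcal/mol the margin is over half of the median's 1.0 kcal/mol: the rule says which way the barrier shifts rather than how far. On the present step 14.9 kcal/mol less 1.0 kcal/mol comes out at 13.9 kcal/mol, beside 13.8 kcal/mol computed in the conductor-like model of acetonitrile, and that leaves 0.1 kcal/mol, inside the margin; with nothing taken off the gap would be 1.1 kcal/mol.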